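`COC(=O)CC[C:9](=[O:3])[CH2:8][SiH3:7]`

Both molecules carry a silyl group on the methylene carbon C8, and C8 is bonded to the carbonyl carbon C9, which bears O3. In the (methoxycarbonyl)methyl member the step is drawn as `COC(=O)CC[C:9](=[O:3])[CH2:8][SiH3:7]>>COC(=O)CC[C:9]([O:3][SiH3:7])=[CH2:8]`, and in the 2-furyl member as `c1coc(C[C:9](=[O:3])[CH2:8][SiH3:7])c1>>c1coc(C[C:9]([O:3][SiH3:7])=[CH2:8])c1`. Si7 passes from carbon to oxygen: Si7-C8 breaks and Si7-O3 forms in the same step, while C8-C9 rises to a double bond and C9-O3 drops to a single bond.

What separates the two members? The other neighbour of C9 is a methylene carbon in both, and the changed group hangs on that methylene: a (methoxycarbonyl)methyl group in one, a 2-furyl ring in the other. The change stands on no atom that gains or loses a bond, and on no neighbour of one.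

What should a change at this spot do to the barrier? The forecaster reasoned that neither group could conjugate with the carbonyl or with the forming double bond. It argued that any influence would have to pass through saturated carbons or through space. It expected the basicity of O3 and the capacity of C8 to carry negative charge to be much alike in both members. The forecaster expected the two barriers to come out about the same, and it guessed a figure for the gap between them.

Unless something else is named, an energy here is an electronic energy at ωB97M-V/def2-TZVP on geometries from B3LYP-D3(BJ)/def2-SVP in the gas phase, and a barrier is counted from the reactant at its lowest located minimum. The blind forecast that the two barriers would come out about the same does not hold: the barrier in electronic energy above the reactant at its lowest located minimum at ωB97M-V/def2-TZVP//B3LYP-D3(BJ)/def2-SVP in the gas phase for the (methoxycarbonyl)methyl member, 28.1 kcal/mol, is lower than that for the 2-furyl member, 29.6 kcal/mol. On the size of the difference, the blind forecast of 0.5 kcal/mol for the gap between the two barriers in electronic energy above the reactant at its lowest located minimum at ωB97M-V/def2-TZVP//B3LYP-D3(BJ)/def2-SVP in the gas phase came out 1.0 kcal/mol too small. The barrier in electronic energy above the reactant at its lowest located minimum at ωB97M-V/def2-TZVP//B3LYP-D3(BJ)/def2-SVP in the gas phase of the 2-furyl member lies 1.5 kcal/mol above that of the (methoxycarbonyl)methyl member.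

Now the transition states, with an eye on Si7-O3 and Si7-C8 in each member, and on the atoms Si7, C8 and O3. The charges are IAO charges and the bond orders are of Wiberg's kind, in the IAO basis, at B3LYP-D3(BJ)/def2-SVP. Set side by side, the two members are about the same in the mean share of their change in bond order that the two forming and breaking bonds have made, the charge on Si7, the charge on C8, the charge on O3 and the synchronicity, all at the transition state. Along the path, the transition state is central in both members.

Where does the step end? The reaction energy in electronic energy between the separate, relaxed molecules of the two sides at ωB97M-V/def2-TZVP//B3LYP-D3(BJ)/def2-SVP in the gas phase for the (methoxycarbonyl)methyl member, -6.0 kcal/mol, and that for the 2-furyl member, -6.5 kcal/mol, are about the same.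

Back at the barriers, the barrier in electronic energy above the reactant at its lowest located minimum at B3LYP-D3(BJ)/def2-SVP in the gas phase for the 2-furyl member, 33.8 kcal/mol, is higher than that for the (methoxycarbonyl)methyl member, 32.2 kcal/mol.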